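The bonds to make in `O=[C:6]=[CH:1]F.CC(C)OC[CH:5]=[O:2]>>CC(C)OC[C@@H:5]1[C@@H:1](F)[C:6](=O)[O:2]1` are C1-C5 and C6-O2, and none breaks. The step drawn here, read from left to right, is a [2+2] cycloaddition of a ketene with a carbonyl compound to a beta-lactone. On the left stand two molecules. The ketene is fluoroketene, `O=[C:6]=[CH:1]F`: its central carbon C6 carries a double bond to an unlabelled oxygen and a double bond to C1, and C1 bears a fluorine and a hydrogen. The carbonyl partner is the aldehyde `CC(C)OC[CH:5]=[O:2]`, in which C5 carries a hydrogen, a double bond to O2 and a methylene group; that methylene group is joined through an ether oxygen to an isopropyl group. On the right stands one molecule, the beta-lactone `CC(C)OC[C@H:5]1[O:2][C:6](=O)[C@@H:1]1F`, with a four-membered ring of C1, C5, O2 and C6. C1-C6 drops to a single bond, and C5-O2 drops to a single bond. In the ring, C6 is the carbonyl carbon of the lactone and O2 is the ring oxygen; C1 and C5 are drawn as stereocentres, C1 with its fluorine and hydrogen, C5 with a hydrogen and the isopropoxymethyl side chain. Each reaction energy is taken between the separate, relaxed molecules of the two sides; the energies are electronic, in the gas phase; the geometries come from B3LYP-D3(BJ)/def2-SVP and stay the same at both levels. From M06-2X/def2-TZVP to ωB97M-V/def2-TZVP this step's reaction energy goes from -46.3 kcal/mol to -47.5 kcal/mol; the shift is -1.2 kcal/mol. Over 383 counted steps of this class, the same change of level shifts the reaction energy by -1.7 kcal/mol in the median, by -2.2 kcal/mol to -1.2 kcal/mol in eight of ten; this step is among those counted and lies at the upper end of that span. For a further step in this class, the class's rule gives that step's reaction energy at ωB97M-V/def2-TZVP as the one at M06-2X/def2-TZVP less 1.7 kcal/mol; 0.5 kcal/mol is the margin (how far that span reaches from its median); that margin is on the change of level alone. Applied to this step, the rule turns -46.3 kcal/mol into -48.0 kcal/mol (less 1.7 kcal/mol); at ωB97M-V/def2-TZVP the calculation gives -47.5 kcal/mol; the difference, 0.5 kcal/mol, is inside the margin.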